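The bonds that have to be made and broken in `C[C:9](=O)[O:8]/[C:3](C)=[CH:4]\[C:2](c1cccc([N+](=O)[O-])c1)=[O:6]>>C[C:9](=O)[O:6]/[C:2](c1cccc([N+](=O)[O-])c1)=[CH:4]\[C:3](C)=[O:8]` are these: O6-C9 forms and O8-C9 breaks. The step drawn here, read from left to right, is a 1,5-shift of an acyl group between the two oxygens of an enol ester of a 1,3-dicarbonyl compound. The reactant `C[C:9](=O)[O:8]/[C:3](C)=[CH:4]\[C:2](=[O:6])c1cccc([N+](=O)[O-])c1` carries an acetyl group on O8, and O8 sits on C3. C3 is one end of the drawn carbon-carbon double bond C4-C3, and it also bears a methyl group. C4 carries one hydrogen and joins C3 to C2. C2 is a ketone carbon: it is doubly bonded to O6 and bears a phenyl ring with a nitro group in the meta position. The acetyl carbon C9 bears a methyl group and a carbonyl oxygen of its own, and both stay on C9 through the step. The atoms that take part run C9, O8, C3, C4, C2, O6 along the chain of the reactant, six in all, with O6 and C9 at its two ends. Between these two ends O6-C9 forms. At the same atom C9, O8-C9 breaks, so the acetyl group changes oxygen. The bonds inside the chain answer to this shift. C2-C4 rises to a double bond. C3-O8 rises to a double bond. O6-C2 drops to a single bond. C4-C3 drops to a single bond. The hydrogen on C4, the methyl group on C3 and the nitrophenyl group on C2 stay where they are drawn. The product `C[C:3](=[O:8])/[CH:4]=[C:2](\[O:6][C:9](C)=O)c1cccc([N+](=O)[O-])c1` is again an enol acetate, an isomer of the reactant. Its acetyl group sits on O6, O6 sits on C2, and C2 now bears the nitrophenyl group at one end of the double bond C2-C4. C3 has become the ketone carbon, doubly bonded to O8 and bearing its methyl group. The two ends of the chain carry different groups, methyl on C3 and nitrophenyl on C2, and the product is a different compound from the reactant. How far have O6-C9 and O8-C9 come at the saddle point, and how high does the path climb there? Energies are electronic, at B3LYP-D3(BJ)/def2-SVP in the gas phase, counted from the minimum at the reactant end of the path; how far a bond has come means the share made of its change in Wiberg bond order between the path's two ends. The step has a barrier of 12.4 kcal/mol and a reaction energy of +0.8 kcal/mol. At the saddle point O6-C9 measures 1.75 Å (bond order 0.47) and O8-C9 measures 1.76 Å (bond order 0.46). The 73 steps of its class, computed alike, have a median of 50% for how far the two forming and breaking bonds have come at the saddle point, and eight of ten lie between 49% and 51%; here it is 51% on the mean: this step lies at the upper edge of that span, within a point of its end. Of these steps the half with a reaction energy of +0.3 kcal/mol or under has its saddle points at a median of 50%, the other half at 51%: within a point of each other: in this class the two halves do not part; this step is of the half with the higher reaction energies. Three classes computed alike, in the order of their median reaction energies, each with that median and with the median of how far the bonds have come at its saddle points: an epoxidation of an alkene by a peracid (the Prilezhaev reaction), 120 steps: -52.6 kcal/mol, 28%; a 1,3-dipolar cycloaddition of an azimine to an alkene, 45 steps: -26.9 kcal/mol, 39%; this step's class, 73 steps: +0.3 kcal/mol, 50%. A next step of this step's class has one point to allow for around the class's median: eight of ten or more of its steps keep within that.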